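`C/[C:5](=[N:6]\c1ccc(Br)cc1)[O:2][c:9]1ccccc1`

In the reactant, C5 carries a methyl group and stands between two heteroatoms: N6, joined to it by a double bond and bearing a para-bromophenyl ring, and O2, joined to it by a single bond and bearing a phenyl ring through C9. The step as drawn is `C/[C:5](=[N:6]\c1ccc(Br)cc1)[O:2][c:9]1ccccc1>>C[C:5]([N:6](c1ccc(Br)cc1)[c:9]1ccccc1)=[O:2]`. On the right-hand side, C9 is bonded to N6, which carries both aryl rings, and O2 stands on C5 as a carbonyl oxygen. The bond C9-N6 forms and the bond C9-O2 breaks. In the same step, O2-C5 rises to a double bond and C5-N6 drops to a single bond. The step drawn here, read from left to right, is a Chapman rearrangement.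

The saddle point and the minima on both sides were optimised at B3LYP-D3(BJ)/def2-SVP, and each further level named below is a single point on those geometries. Two questions are open. How high is the saddle point above the reactant, and how far does that number differ from one level to the next? Barriers are counted from the reactant at its lowest located minimum; unless something else is named they are given in electronic energy, in the gas phase, at B3LYP-D3(BJ)/def2-SVP. The calculation gives a barrier of 42.1 kcal/mol in electronic energy above the reactant at its lowest located minimum at B3LYP-D3(BJ)/def2-SVP in the gas phase. For the whole step there is a -16.0 kcal/mol reaction energy in electronic energy between the separate, relaxed molecules of the two sides at B3LYP-D3(BJ)/def2-SVP in the gas phase.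

What does a change of basis set alone do to these numbers? B3LYP-D3(BJ)/def2-TZVP retains the functional of the optimisation and answers with a barrier of 41.7 kcal/mol in electronic energy above the reactant at its lowest located minimum at B3LYP-D3(BJ)/def2-TZVP//B3LYP-D3(BJ)/def2-SVP in the gas phase. The energy of the whole step at that level appears as a -14.7 kcal/mol reaction energy in electronic energy between the separate, relaxed molecules of the two sides at B3LYP-D3(BJ)/def2-TZVP//B3LYP-D3(BJ)/def2-SVP in the gas phase. Set against B3LYP-D3(BJ)/def2-SVP, B3LYP-D3(BJ)/def2-TZVP//B3LYP-D3(BJ)/def2-SVP moves the barrier, counted from the reactant at its lowest located minimum, by 0.4 kcal/mol, which counts as about the same, both in electronic energy in the gas phase.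

What of a change of functional on the original basis set? PBE0-D3(BJ)/def2-SVP is one such case, and its single points yield a barrier of 41.6 kcal/mol in electronic energy above the reactant at its lowest located minimum at PBE0-D3(BJ)/def2-SVP//B3LYP-D3(BJ)/def2-SVP in the gas phase. Its value for the whole step is a -16.8 kcal/mol reaction energy in electronic energy between the separate, relaxed molecules of the two sides at PBE0-D3(BJ)/def2-SVP//B3LYP-D3(BJ)/def2-SVP in the gas phase. Set against B3LYP-D3(BJ)/def2-SVP, PBE0-D3(BJ)/def2-SVP//B3LYP-D3(BJ)/def2-SVP moves the barrier, counted from the reactant at its lowest located minimum, by 0.5 kcal/mol, which counts as about the same, both in electronic energy in the gas phase.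

ωB97X-D/def2-SVP is a second case on that basis set, and the saddle point there comes with a barrier of 44.0 kcal/mol in electronic energy above the reactant at its lowest located minimum at ωB97X-D/def2-SVP//B3LYP-D3(BJ)/def2-SVP in the gas phase. The two sides of the step are then related by a -17.0 kcal/mol reaction energy in electronic energy between the separate, relaxed molecules of the two sides at ωB97X-D/def2-SVP//B3LYP-D3(BJ)/def2-SVP in the gas phase. Set against B3LYP-D3(BJ)/def2-SVP, ωB97X-D/def2-SVP//B3LYP-D3(BJ)/def2-SVP raises the barrier, counted from the reactant at its lowest located minimum, by 1.9 kcal/mol, both in electronic energy in the gas phase.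

Two levels remain, and both differ from the optimisation in functional and in basis set. The single points at ωB97M-V/def2-TZVP yield a barrier of 43.6 kcal/mol in electronic energy above the reactant at its lowest located minimum at ωB97M-V/def2-TZVP//B3LYP-D3(BJ)/def2-SVP in the gas phase. For the whole step they give a -14.6 kcal/mol reaction energy in electronic energy between the separate, relaxed molecules of the two sides at ωB97M-V/def2-TZVP//B3LYP-D3(BJ)/def2-SVP in the gas phase. Set against B3LYP-D3(BJ)/def2-SVP, ωB97M-V/def2-TZVP//B3LYP-D3(BJ)/def2-SVP raises the barrier, counted from the reactant at its lowest located minimum, by 1.5 kcal/mol, both in electronic energy in the gas phase.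

The last of the series is M06-2X/def2-TZVP, where the step carries a barrier of 46.5 kcal/mol in electronic energy above the reactant at its lowest located minimum at M06-2X/def2-TZVP//B3LYP-D3(BJ)/def2-SVP in the gas phase. Its figure for the whole step stands as a -13.5 kcal/mol reaction energy in electronic energy between the separate, relaxed molecules of the two sides at M06-2X/def2-TZVP//B3LYP-D3(BJ)/def2-SVP in the gas phase. Set against B3LYP-D3(BJ)/def2-SVP, M06-2X/def2-TZVP//B3LYP-D3(BJ)/def2-SVP raises the barrier, counted from the reactant at its lowest located minimum, by 4.4 kcal/mol, both in electronic energy in the gas phase.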